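What has to be made and broken between the named atoms here? Look at the reaction as drawn: `CC(C)(C)[C:10]1=[CH:8][CH2:7][CH:6]=[CH:3][CH2:11]1>>CC(C)(C)[c:10]1[cH:8][cH:7][cH:6][cH:3][cH:11]1.[H][H]`. As drawn, from left to right, this step is a loss of dihydrogen from a cyclohexa-1,4-diene to an arene.

One new bond has to be made, H7-H11, and two have to be broken, H7-C7 and C11-H11. Where do you find those two hydrogens? Look at the reactant, a six-membered carbon ring with two double bonds, C8-C10 and C3-C6. The other two ring atoms, C7 and C11, are saturated carbons, and each carries two hydrogens: one that leaves, called H7 on C7 and H11 on C11, and one that stays in place. How are C7 and C11 related? They lie across the ring from each other. Go round one way and you pass C8 and C10; go round the other way and you pass C6 and C3. Two ring atoms separate them on each path.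

What else sits at the reacting atoms? C10 carries the tert-butyl group and no hydrogen, and its ring neighbours are C11 and C8. C8, C6 and C3 each carry one hydrogen. C7 has ring carbons and hydrogens as its neighbours, with no group on it.

What happens to the ring bonds? Four are single as drawn in the reactant: C7-C8, C7-C6, C10-C11 and C11-C3. Each gains double-bond character. The two double bonds, C8-C10 and C3-C6, drop to ring bonds of the arene.

What comes out? Two molecules: dihydrogen, made of H7 and H11, and tert-butylbenzene, whose new feature is a benzene ring in which C7 and C11 each bear one hydrogen and C10 bears the tert-butyl group.

Both barriers count from the reactant at its lowest located minimum, at B3LYP-D3(BJ)/def2-SVP, with geometries and harmonic frequencies of that level, as an ideal gas at 298.15 K and 1 atm; in this class one molecule passes through the saddle point. A Gibbs free energy of activation adds to the electronic barrier the changes in zero-point energy, thermal enthalpy and, times minus the temperature, entropy. 45.0 kcal/mol in electronic energy, 41.5 kcal/mol in free energy: a correction of -3.5 kcal/mol. 74 reactions of the class are counted: their median correction is -4.0 kcal/mol, and four of five run from -4.3 kcal/mol to -3.5 kcal/mol; here it lies at the upper end of that range. A margin of 0.5 kcal/mol around the electronic barrier less 4.0 kcal/mol took in at least four in five of these reactions: keep it for a further reaction. What the median correction gives here, 41.0 kcal/mol, misses the computed 41.5 kcal/mol by 0.5 kcal/mol: inside the margin.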